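Which bonds change in `C/[N:1]=[N+:7](\C)[N-:9]C1CCC1.Cl[C:6]#[CH:3]>>C[N:1]1[N:7](C)[N:9](C2CCC2)[C:6](Cl)=[CH:3]1`, and how high is the barrier of this step?

N1-C3 and N9-C6 have to be made, and these are the two bonds that form in the same step. Nothing breaks in the drawn structures: N1-N7 drops to a single bond and C3-C6 drops to a double bond, while N7-N9 is drawn single on both sides.

Start with the open chain `C/[N:1]=[N+:7](\C)[N-:9]C1CCC1`. Its backbone is three nitrogens in a row, N1, N7 and N9. N1 carries a methyl group and is joined to N7 by a double bond. N7 carries the second methyl group and the formal positive charge. N9 carries the formal negative charge and a cyclobutyl group, a four-membered ring of carbon that no bond change touches. N1 and N9 are thus the two ends of the chain, and these ends are the atoms that take the new bonds.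

The other reactant is the alkyne `Cl[C:6]#[CH:3]`. Its two carbons are joined by a triple bond; C6 carries the chlorine and C3 carries the hydrogen. The labels say which end goes where: N1 joins C3, the carbon with the hydrogen, and N9 joins C6, the carbon with the chlorine.

The outcome is `C[N:1]1[N:7](C)[N:9](C2CCC2)[C:6](Cl)=[CH:3]1`. Read around its ring, the atoms run N1, N7, N9, C6, C3 and back to N1, five in all. Each nitrogen keeps the group it came with: a methyl group on N1, a methyl group on N7, the cyclobutyl group on N9. C6 keeps its chlorine, C3 keeps its hydrogen, and the ring's double bond lies between them. The product as drawn carries no formal charge.

At the saddle point the reacting atoms form a ring of five atoms. What remains is the height of the barrier to reach it.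

Energies are electronic, at B3LYP-D3(BJ)/def2-SVP; the barrier is counted from the complex of the two partners; each number in a solvent rests on single points at the gas-phase geometries and is set against the gas phase; 0.5 kcal/mol or less counts as about the same. The calculation gives a barrier of 17.9 kcal/mol in the gas phase for this step. In the conductor-like model acetonitrile raises the barrier by 1.3 kcal/mol and toluene raises it by 0.8 kcal/mol. In SMD acetonitrile raises the barrier by 0.8 kcal/mol and toluene raises it by 0.1 kcal/mol: the second counts as about the same as in the gas phase. For toluene SMD leaves the barrier 0.7 kcal/mol below the conductor-like model's, the larger of the two gaps between the models. The charges are IAO charges. The labelled atoms are the chain nitrogens N1, N7 and N9 and the alkyne carbons C3 and C6, and at them N1-C3 and N9-C6 form, N1-N7 drops to a single bond and C3-C6 drops to a double bond. The labelled atoms bear 0.21 e less charge, whatever its sign, at the transition state than at the reactant end of the path. Of every 100 steps computed alike whose labelled atoms bear over 0.10 e less charge, signs aside, at the transition state, acetonitrile in the conductor-like model lowers the barrier in 31, leaves it about the same in 35 and raises it in 34: this step is one of the 34 with the higher barrier; in SMD acetonitrile raises this step's barrier.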